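Let us put the reactant `C=[C:6](ON)[C:7](=[O:9])[N:4](C)C` on the board and read what sits where. C6 is an alkene carbon: it carries a terminal methylene group by a double bond, an aminooxy group through oxygen, and the carbonyl carbon C7. C7 is double-bonded to O9 and single-bonded to N4, and N4 bears two methyl groups. On the product side we have `[O+:9]#[C-:7]` and `C=[C:6](ON)[N:4](C)C`. Reading one side against the other, C7-C6 breaks, N4-C7 breaks, and N4-C6 forms as a new bond. The three reacting atoms N4, C6 and C7 make a ring of three atoms at the transition state, with O9 hanging outside on C7.

What would one say from the drawings alone? The forecaster reasoned that the amide bond between carbon and nitrogen is a strengthened one and that this stabilisation would have to be given up. The forecaster argued that the bond from the carbonyl carbon to the alkene carbon should be largely broken before the new bond to nitrogen could gain strength, because the nitrogen would have to swing through an acute angle in so small a ring. It reasoned that the aminooxy group should make the alkene carbon a reluctant acceptor of the incoming nitrogen, and that the only help would come from the stability of the departing carbon monoxide and of the enamine. From all this the forecaster expected a costly step, a carbon-carbon bond stretched well beyond a single bond, and a new nitrogen-carbon bond still long. Counted by share of bond order change, the forecaster expected the breaking carbon-carbon bond to be further along than the forming one.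

Now we look at the picture of the saddle point itself. The calculation gives lengths of 1.63 Å for N4-C6 and 1.53 Å for C7-C6 and 1.66 Å for N4-C7 at the transition state. On the new bond: the forecast of 1.90 Å for N4-C6 came out 0.27 Å too long. On the carbon-carbon bond: the forecast of 2.10 Å for C7-C6 came out 0.57 Å too long.

How far has each bond changed in that picture? A word on the measures we use: the charges are IAO charges and the bond orders are of Wiberg's kind, in the IAO basis, at B3LYP-D3(BJ)/def2-SVP on the data set's geometries. On the forming bond and the carbon-carbon bond: N4-C6 stands at 62% of its change in bond order at the transition state, and C7-C6 stands at 13% of its change in bond order. For the amide bond, N4-C7 stands at 45% of its change in bond order. Among the two breaking bonds, at the transition state, N4-C7 is further along than C7-C6, because the bond order of C7-C6 at the transition state, 0.82, is larger than that of N4-C7, 0.64. On the pair that was asked about: the blind forecast that C7-C6 would be further along than N4-C6 at the transition state does not hold: at the transition state, N4-C6 is further along than C7-C6. Over the whole ring, on average the three forming and breaking bonds stand at 40% of their change in bond order at the transition state, and the saddle point is early. What about the carbonyl group on the outside of the ring? There the calculation gives a bond order of 1.93 for C7-O9 at the transition state.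

Only now do we ask how high this sits. For the convention, energies are given in electronic energy at B3LYP-D3/TZVP in the gas phase, unless something else is named, and a barrier is counted from the reactant as the data set optimised it on its own. The RGD1 data set gives the energies, at B3LYP-D3/TZVP; ours, on the set's geometries, are the bond orders and charges, at B3LYP-D3(BJ)/def2-SVP; the set assigned the saddle point to this reaction with a trained classifier, and it reports no path followed from it at a DFT level. The calculation gives an 84.9 kcal/mol barrier in electronic energy at B3LYP-D3/TZVP in the gas phase (above the reactant as the data set optimised it on its own). On that height: the blind forecast of 62.0 kcal/mol for the barrier in electronic energy at B3LYP-D3/TZVP in the gas phase (above the reactant as the data set optimised it on its own) came out 22.9 kcal/mol too low. How do the two sides compare? The calculation gives a reaction energy of 19.9 kcal/mol in electronic energy at B3LYP-D3/TZVP in the gas phase (between the molecules of the two sides, each as the data set optimised it on its own). For the back reaction, carbon monoxide and the enamine face a reverse barrier of 65.1 kcal/mol in electronic energy at B3LYP-D3/TZVP in the gas phase (above the separate products, each as the data set optimised it on its own).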